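Student: What has to happen to the atoms in `C[CH:3]=[N+:8]=[N-:4].C[C:6](C1CC1)=[S:9]>>C[C@H:3]1[N:8]=[N:4][C@:6](C)(C2CC2)[S:9]1`?

Tutor: Two bonds have to be made, C3-S9 and N4-C6, and no atom leaves its partner. As drawn, from left to right, this step is a 1,3-dipolar cycloaddition of a diazo compound to a thiocarbonyl group. The left side holds two molecules. One is diazoethane: C3 carries a methyl group and one hydrogen and is doubly bonded to N8, N8 carries the formal positive charge and is doubly bonded to N4, and N4, at the end of the chain, carries the formal negative charge. The other is a thioketone: C6 carries a methyl group and a cyclopropyl ring and is doubly bonded to S9. C3-N8 drops to a single bond, and S9-C6 drops to a single bond. The right side holds one molecule with no formal charges, a five-membered ring of one sulfur, two nitrogens and two carbons. The ring runs C3, N8, N4, C6, S9, and its double bond lies between N8 and N4. Both C3 and C6 are drawn as stereocentres.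

Both levels are run on one set of geometries, from B3LYP-D3(BJ)/def2-SVP; the comparison is of electronic energies in the gas phase; by reaction energy is meant the difference between the separate, relaxed molecules of the two sides. The reaction energy of this step is -32.3 kcal/mol at M06-2X/def2-TZVP, -35.9 kcal/mol at ωB97M-V/def2-TZVP: a shift of -3.6 kcal/mol. In this class, with 71 steps counted, the shift has a median of -3.3 kcal/mol, eight of ten from -4.0 kcal/mol to -2.6 kcal/mol; this step is among those counted and lies inside that span. With a further step of this class in hand, its reaction energy at M06-2X/def2-TZVP less 3.3 kcal/mol stands for the one at ωB97M-V/def2-TZVP, give or take 0.7 kcal/mol, that span's farthest reach from its median; it is the shift's spread that the margin measures: how near either level comes to the true value is another matter. Applied to this step, the rule turns -32.3 kcal/mol into -35.6 kcal/mol (less 3.3 kcal/mol); the calculation at ωB97M-V/def2-TZVP has -35.9 kcal/mol, 0.3 kcal/mol away, inside the margin.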